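`[CH2:9]=[N+:1]=[N-:4].CO[C:2](C)=[CH2:6]`

Let me start with the bonds. C9-C6 forms. N4-C2 forms. Those are the two new bonds, and I want to see where each atom sits.

The three-atom partner is `[CH2:9]=[N+:1]=[N-:4]`. C9 is its methylene end, N1 is the middle nitrogen with the formal positive charge, N4 is the terminal nitrogen with the formal negative charge. The alkene partner is `CO[C:2](C)=[CH2:6]`. C6 is its methylene end. C2 carries a methyl group and a methoxy group. So carbon meets carbon at the two methylene ends, and the terminal nitrogen goes to the substituted carbon.

Now the bonds that stay but change. C9-N1 drops to a single bond. C6-C2 drops to a single bond. N1 and N4 are still joined by a double bond in the drawing of the product, so I leave that one alone. The product is `CO[C@:2]1(C)[N:4]=[N:1][CH2:9][CH2:6]1`, a ring of five atoms as drawn, with C2 now a stereocentre that bears methyl, methoxy, N4 and C6. At the saddle point the reacting atoms form a ring of five atoms: C9, N1, N4, C2, C6. I count them again. Five.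

What do I want to know? Where on the path does the transition state lie? How high is it? How long are the two new bonds at points along the way? Does the path pause anywhere between the reactant end and the product end?

I need conventions before any number. For bond orders, the bond orders are of Wiberg's kind, in the IAO basis. For energies, barriers are counted from the complex of the two partners; unless something else is named they are given in electronic energy, in the gas phase, at B3LYP-D3(BJ)/def2-SVP.

I take up the question of a pause now. In the computed profile, the path runs in one stage. Good. I walk from one end to the other.

I begin on the reactant side and look at the two gaps, the one between the methylene carbons and the one between the terminal nitrogen and the substituted carbon. In the calculation, at 25% of the stretch of the path in which the bonds change the electronic energy at B3LYP-D3(BJ)/def2-SVP in the gas phase is 19.8 kcal/mol above the complex of the two partners, with C9-C6 at 2.31 Å (bond order 0.26), N4-C2 at 2.47 Å (0.17).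

Next I look for the top. On the location, the transition state lies at 32% of the stretch of the path in which the bonds change. And judged by how far the bond changes have come, the transition state is early.

How high is that top? The path's own level gives a barrier in electronic energy above the complex of the two partners at B3LYP-D3(BJ)/def2-SVP in the gas phase that comes to 20.6 kcal/mol. On the same geometry a second level gives a barrier in electronic energy above the complex of the two partners at ωB97M-V/def2-TZVP//B3LYP-D3(BJ)/def2-SVP in the gas phase that comes to 23.2 kcal/mol.

Now I ask each new bond separately where it reaches its midpoint. For the carbon-carbon bond, C9-C6 is half changed at 39% of the stretch of the path in which the bonds change. For the nitrogen-carbon bond, N4-C2 is half changed at 51% of that stretch.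

I move on past both of these marks, to the product side. The things to watch are the same two distances, their bond orders, and where the energy stands against the complex. The computed path shows that at 73% of the stretch of the path in which the bonds change the electronic energy at B3LYP-D3(BJ)/def2-SVP in the gas phase is 7.2 kcal/mol below the complex of the two partners, with C9-C6 at 1.65 Å (bond order 0.93), N4-C2 at 2.03 Å (0.64).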